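`Br[c:1]1o[cH:4][cH:5][cH:3]1.COC(=O)[C:2](Cl)=[CH2:9]`

Two new bonds have to be made, C1-C2 and C4-C9, and nothing is broken outright. C1-C3 and C5-C4 drop to single bonds, C2-C9 drops to a single bond as well, and C3-C5 rises to a double bond. In the diene `Br[c:1]1[cH:3][cH:5][cH:4]o1`, C1 carries the bromine, and C4 is the other carbon joined to the ring oxygen. In the alkene partner, C2 carries the ester group and C9 is the methylene end. The two reactions differ in one group on C2: chlorine in the chloro member `[CH2:9]=[C:2](Cl)C(=O)OC`, fluorine in the fluoro member `C=C(F)C(=O)OC`. That group stands right on an atom that gains a bond.

What does swapping one halogen for the other do to the barrier? Does the new bond at C2 look different at the transition state? Does the bond at the other end, C4-C9, notice the swap? Does the step end anywhere else?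

For the energies, barriers are counted from the separated molecules; unless something else is named they are given in electronic energy, in the gas phase, at ωB97M-V/def2-TZVP//B3LYP-D3(BJ)/def2-SVP. In the calculation, going from the fluoro member to the chloro member lowers the barrier in electronic energy above the separated molecules at ωB97M-V/def2-TZVP//B3LYP-D3(BJ)/def2-SVP in the gas phase by 1.6 kcal/mol, from 19.6 kcal/mol to 18.0 kcal/mol.

Now to the transition states. The swapped group stands on C2. The next bond to ask about is C1-C2. How long is it in each member? In the optimised structures, C1-C2 at the transition state of the chloro member, 2.56 Å, is longer than that bond at the transition state of the fluoro member, 2.36 Å. The other new bond closes between C4 and C9, at the methylene end of the alkene. There, C4-C9 at the transition state of the fluoro member, 1.95 Å, is longer than that bond at the transition state of the chloro member, 1.87 Å.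

Lengths are one measure; bond orders tell how far each bond has come, and by bond order is meant the Wiberg bond order in the IAO basis, at B3LYP-D3(BJ)/def2-SVP. The mean share of their change in bond order that the two forming bonds have made at the transition state of the fluoro member, 43%, and that at the transition state of the chloro member, 41%, are about the same. Which of the two has come further in each member? At the transition state of the chloro member, C4-C9 is further along than C1-C2, and C4-C9 is further along than C1-C2 at the transition state of the fluoro member. How evenly do the two new bonds grow? The synchronicity at the transition state of the fluoro member, 0.70, is larger than that at the transition state of the chloro member, 0.55. As for the place of the saddle point on the path, the transition state is central in both members.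

Where does the step end? The reaction energy in electronic energy between the separate, relaxed molecules of the two sides at ωB97M-V/def2-TZVP//B3LYP-D3(BJ)/def2-SVP in the gas phase for the fluoro member, -15.6 kcal/mol, and that for the chloro member, -15.0 kcal/mol, are about the same.

Which distance goes along with the barrier in this pair?

In this pair the lower barrier in electronic energy above the separated molecules at ωB97M-V/def2-TZVP//B3LYP-D3(BJ)/def2-SVP in the gas phase goes with the shorter C4-C9 distance at the transition state.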